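A student asks: how does the step `F[C:1]F.CN(C)C(=O)[C:9](C)=[CH2:7]>>CN(C)C(=O)[C@@:9]1(C)[C:1](F)(F)[CH2:7]1` run, bond by bond, and what does it cost?

Start with the bonds. C1-C7 and C1-C9 have to form, and both new bonds end on the same carbon, C1. C7-C9, drawn as a double bond, drops to a single bond. No bond breaks outright. The step drawn here, read from left to right, is an addition of a singlet carbene to an alkene (cyclopropanation). Partner A is `F[C:1]F`, which bears C1, and partner B is `[CH2:7]=[C:9](C)C(=O)N(C)C`, which bears C7 and C9.

Now look at the neighbours of the reacting atoms. C1 carries two fluorines and nothing else. C7 is a methylene end with two hydrogens. C9 carries a methyl group and the dimethylamide group, attached through its carbonyl carbon. The two ends of the double bond are differently substituted, so a few questions are open. Do C1-C7 and C1-C9 grow at an equal pace? Which partner gives electrons to the other? Does anything stop between the two ends of the path? How high is the climb, and where does the step end?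

Go to the saddle point, which is marked by a single imaginary frequency of 312i cm-1. The optimised structure has lengths of 2.02 Å for C1-C7 and 2.58 Å for C1-C9 at the transition state. For scale, the product has C1-C7 measuring 1.48 Å at the product end of the path and C1-C9 measuring 1.49 Å. Its shape is s-cis: the oxygen of the carbonyl group on C9 lies on the same side of its bond to C9 as C7-C9.

How far has each bond come? To count that, note that charges are IAO charges and bond orders are Wiberg bond orders in the IAO basis, at B3LYP-D3(BJ)/def2-SVP. The transition state holds C1-C7 with a bond order of 0.42 at the transition state, C1-C9 with a bond order of 0.30 and C7-C9 with a bond order of 1.50. C1-C7 has covered 40% of the way to its product bond order, and C1-C9 has covered 29% of the way to its product bond order. On average the two forming bonds stand at 35% of their change in bond order, and this is an early transition state. In the motion across the saddle point, C1-C7 makes up 75% of the stretching of the two forming bonds in the imaginary mode, and C1-C9 makes up 25% of the stretching of the two forming bonds in the imaginary mode. As for stops along the way, the path has a single stage.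

Which partner gives electrons? Partner B has given up 0.15 e of charge at the transition state, and partner A has taken up 0.15 e of charge at the transition state. The frontier orbitals offer two pairings: the gap from the HOMO of partner A to the LUMO of partner B at B3LYP-D3(BJ)/def2-SVP, 7.7 eV, is larger than the gap from the HOMO of partner B to the LUMO of partner A at B3LYP-D3(BJ)/def2-SVP, 4.2 eV.

That leaves the height of the climb. Unless the sentence names something else, read every energy as electronic energy at ωB97M-V/def2-TZVP on geometries from B3LYP-D3(BJ)/def2-SVP in the gas phase and every barrier as measured from the complex of the two partners. The calculation gives an 8.2 kcal/mol barrier in electronic energy above the complex of the two partners at ωB97M-V/def2-TZVP//B3LYP-D3(BJ)/def2-SVP in the gas phase. The step ends at the product, with a reaction energy that comes to -52.0 kcal/mol in electronic energy between the minima at the two ends of the path at ωB97M-V/def2-TZVP//B3LYP-D3(BJ)/def2-SVP in the gas phase.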